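Start with what the forecaster had in front of it: the structures, the bonds that change, the level, the medium and the question asked. It had no number from the calculation at all. You can stand in the same place, so look at the same drawing. Here is the step: `CCO[C:7](=O)[O:8]/[C:3](C)=[CH:9]\[C:4](CC)=[O:5]>>CCO[C:7](=O)[O:5]/[C:4](CC)=[CH:9]\[C:3](C)=[O:8]`.

The step drawn here, read from left to right, is a 1,5-shift of an acyl group between the two oxygens of an enol ester of a 1,3-dicarbonyl compound.

What can you read off the drawing? On the left, O8 is bonded to C3 and to C7, the carbonate carbon, which also bears the ethoxy group and a carbonyl oxygen. C3 carries the methyl group and is joined by a double bond to C9. C9 is joined to C4, the ketone carbon, which carries the ethyl group and O5. Which bonds must change? O5-C7 forms and O8-C7 breaks. In the backbone, C4-C9 rises to a double bond and C3-O8 rises to a double bond. O5-C4 drops to a single bond and C9-C3 drops to a single bond. On the right the ketone carries the methyl group in place of the ethyl group.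

What would someone make of this with no computer at hand? The forecaster pictured one cyclic movement of electrons, pushed from the enol oxygen through the conjugated chain. The forecaster reasoned that this chain would deliver the electrons smoothly. It thought the carbonate carbon would still have to pass through a partly tetrahedral arrangement. Both of these should weigh on the height of the barrier.

Where should the transition state lie? The forecaster reasoned that reactant and product were almost the same molecule, so the transition state should lie close to the midpoint. And the two carbon-oxygen bonds at that point? They should be long partial bonds of nearly equal length. The forecaster expected O5-C7 to be the longer by a small margin, because it thought the carbonate carbon would keep slightly more of its old bond.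

Now to the calculation, and first to the bond that breaks. The optimised structures have O8-C7 at 1.39 Å at the reactant end of the path and O8-C7 at 1.73 Å at the transition state. The forecast of 1.90 Å for O8-C7 came out 0.17 Å too long.

And the bond that forms? Here the path gives O5-C7 at 1.39 Å at the product end of the path and O5-C7 at 1.73 Å at the transition state. The forecast of 1.95 Å for O5-C7 came out 0.22 Å too long.

How far has each bond come at the saddle point? You need a measure for that. By bond order is meant the Wiberg bond order in the IAO basis, by charge the IAO charge. For the two bonds to C7 the calculation has O5-C7 with a bond order of 0.46 at the transition state and O8-C7 with a bond order of 0.47. Along the carbon chain stand C4-C9 with a bond order of 1.35 and C9-C3 with a bond order of 1.36. The two remaining carbon-oxygen bonds show C3-O8 with a bond order of 1.38 and O5-C4 with a bond order of 1.39. O5-C7 has made 49% of its change in bond order, and O8-C7 has made 51% of its change in bond order. On average the two forming and breaking bonds stand at 50% of their change in bond order.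

What of the position of that saddle point? The blind forecast that the transition state would be central holds: the transition state is central. O8-C7 and O5-C7 are about equally far along at the transition state.

And the timing? Along the path O8-C7 and O5-C7 change together, and along the path the bonds change in one stage.

Now look at the charges, each atom at both points. The computed values set a charge of -0.44 e on O5 at the reactant end of the path beside a charge of -0.39 e on O5 at the transition state. The other oxygen has a charge of -0.35 e on O8 at the reactant end of the path and a charge of -0.40 e on O8 at the transition state. The carbon between them shows a charge of 0.67 e on C7 at the reactant end of the path and a charge of 0.67 e on C7 at the transition state.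

That leaves the energy. How high is the climb? What follows is free energy (harmonic, 1 M) at B3LYP-D3(BJ)/def2-SVP in the gas phase wherever nothing else is named, with each barrier counted from the reactant at its lowest located minimum. Between the two ends of the step stands a reaction energy in free energy (harmonic, 1 M) between the separate, relaxed molecules of the two sides at B3LYP-D3(BJ)/def2-SVP in the gas phase that comes to 1.0 kcal/mol. For the climb itself the calculation gives a barrier of 18.3 kcal/mol in free energy (harmonic, 1 M) above the reactant at its lowest located minimum at B3LYP-D3(BJ)/def2-SVP in the gas phase. The blind forecast of 28.0 kcal/mol for the barrier in free energy (harmonic, 1 M) above the reactant at its lowest located minimum at B3LYP-D3(BJ)/def2-SVP in the gas phase came out 9.7 kcal/mol too high.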